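`C[Se@@:3](=[O:7])[C:5](C)(CCc1ccco1)[CH3:4]>>C[Se:3][OH:7].C[C:5](CCc1ccco1)=[CH2:4]`

`COCCC[C:5](C)([CH3:4])[Se@:3](C)=[O:7]>>COCCC[C:5](C)=[CH2:4].C[Se:3][OH:7]`

Read from left to right, both reactions drawn here are of one class: each is a selenoxide syn elimination.

The selenium end stays the same in the 2-furyl member and the methoxymethyl member. In each starting molecule, Se3 carries a methyl group and a doubly bonded oxygen, O7, and is tied to C5, a carbon with no hydrogen on it. C5 also carries C4, a methyl carbon with H4 among its hydrogens, a second methyl group, and a chain of two methylene groups. In both reactions the H4-O7 bond forms, while the H4-C4 bond and the C5-Se3 bond break. C4-C5 rises to a double bond, and Se3-O7 drops to a single bond.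

The one change is the group at the end of the chain. In the 2-furyl member the chain ends in a furan ring, joined through the ring carbon next to the ring oxygen. That ring has five members, one of them oxygen. In the methoxymethyl member the chain ends in a methylene group joined to an oxygen that bears a methyl group. Neither group gains or loses a bond in the reaction, and each stands two methylene carbons away from C5.

Both members give a selenenic acid, in which Se3 keeps its methyl group and O7 now carries the former H4. The other product is an alkene with a methylene end at C4, and C5 keeps its methyl group and the chain with its end group.

The numbers compared are electronic energies in the gas phase; one set of geometries, from B3LYP-D3(BJ)/def2-SVP, serves both levels; for either member a barrier is the height above the reactant at its lowest located minimum; gaps of 1.0 kcal/mol or less are left uncalled.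

At B3LYP-D3(BJ)/def2-SVP, the 2-furyl member has a barrier of 17.5 kcal/mol and the methoxymethyl member one of 19.9 kcal/mol; the 2-furyl member's is the lower by 2.4 kcal/mol.

At ωB97M-V/def2-TZVP the barrier is 25.9 kcal/mol for the 2-furyl member and 25.7 kcal/mol for the methoxymethyl member; at 0.2 kcal/mol apart the two are too close to call.

The barriers move by +8.4 kcal/mol for the 2-furyl member and by +5.8 kcal/mol for the methoxymethyl member between B3LYP-D3(BJ)/def2-SVP and ωB97M-V/def2-TZVP; with its sign, as the methoxymethyl member's barrier less the 2-furyl member's, the gap reads +2.4 kcal/mol and then -0.2 kcal/mol: a move of 2.6 kcal/mol.

Taking the counted pairs of the class together, 75 pairs of 78 reactions, a single barrier moves by a median of 8.0 kcal/mol, the gap of a pair by a median of 1.1 kcal/mol, signs left aside; eight of ten gaps stay within 1.8 kcal/mol; where the gap is called at B3LYP-D3(BJ)/def2-SVP, in 58 pairs, the order holds at ωB97M-V/def2-TZVP in 45, turns in none and is too close to call in 13; this pair is among those counted.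

When a further pair of the class is taken up, the gap at ωB97M-V/def2-TZVP is usually found within 1.8 kcal/mol of the gap at B3LYP-D3(BJ)/def2-SVP; a barrier by itself moves by 8.0 kcal/mol in the median, at least twice as far as a gap (1.1 kcal/mol); the 1.8 kcal/mol comes from the spread of the gaps' moves and says nothing of the error of either level.

The gap of this pair moves by 2.6 kcal/mol, which lies beyond the 1.8 kcal/mol that covers eight cases of ten; the 2-furyl member has the lower barrier at B3LYP-D3(BJ)/def2-SVP; at ωB97M-V/def2-TZVP the two are too close to call.

How often such an estimate holds was counted on some computed cases of the class; for further cases it may hold less often.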